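How close can someone come to the barrier and the transition state of this reaction from the drawn structures alone?

Let us take that slowly, beginning with what the forecaster had to work with. The forecaster could see the two reacting molecules, the product, the bonds that change, and the level of theory and medium in question. It could see no energy, no length and no bond order from the calculation. Here is the drawing: `C/[N+:8]([CH2-:2])=[CH:6]\[C:1](C)=O.c1cc([C:5]#[CH:7])ccn1>>C[N:8]1[CH2:2][C:5](c2ccncc2)=[CH:7][C@@H:6]1[C:1](C)=O`.

The step drawn here, read from left to right, is a 1,3-dipolar cycloaddition of an azomethine ylide to an alkyne.

Partner A is `[CH2-:2]/[N+:8](C)=[CH:6]/[C:1](C)=O`, which bears C1, C2, C6 and N8, and partner B is `[CH:7]#[C:5]c1ccncc1`, which bears C5 and C7.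

Now read the drawing atom by atom. Partner A carries a formal positive charge on N8 and a formal negative charge on C2. N8 bears a methyl group and is joined to both C2 and C6. C2 is a bare methylene end, while C6 holds one hydrogen and the acetyl group, whose carbonyl carbon is C1. Partner B has a pyridyl ring on C5, and C7 is the terminal alkyne carbon with its hydrogen. Two bonds form, C6-C7 and C2-C5. C7-C5 drops to a double bond, and C6-N8 drops to a single bond. The drawn product has a five-membered ring with one nitrogen atom and one carbon-carbon double bond.

The forecaster reasoned that C2 would carry most of the negative charge and would be the more nucleophilic end, a premise that is probably mistaken, since in such an ylide that charge lies mainly on the enolate-like side, at C6 and the acetyl oxygen. In keeping with that premise, it reasoned that the acetyl group would draw charge away from C6 and would leave that end less reactive. The forecaster concluded that C2 should reach further toward the alkyne than C6. It expected C2-C5 to be the shorter of the two forming bonds at the transition state, with C6-C7 the longer one. The forecaster argued that two new sigma bonds in place of two pi bonds should release a great deal of energy. It expected the acetyl group to raise the barrier only moderately, and it expected a low barrier. The forecaster inferred that the transition state should be early, with both forming bonds still long.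

Now for the calculation. Unless something else is named, an energy here is an electronic energy with zero-point energy at ωB97M-V/def2-TZVP on geometries from B3LYP-D3(BJ)/def2-SVP in the gas phase and a barrier is counted from the separated molecules. As for the course of the reaction, the path runs in one stage. For the whole step the calculation arrives at a reaction energy of -72.0 kcal/mol in electronic energy with zero-point energy between the separate, relaxed molecules of the two sides at ωB97M-V/def2-TZVP//B3LYP-D3(BJ)/def2-SVP in the gas phase.

How high is the saddle point? One set of structures, the saddle point and the minima on both sides as optimised at B3LYP-D3(BJ)/def2-SVP, gives a barrier in electronic energy with zero-point energy above the separated molecules in the gas phase of 4.7 kcal/mol at M06-2X/def2-TZVP, 2.8 kcal/mol at ωB97X-D/def2-SVP and 4.0 kcal/mol at ωB97M-V/def2-TZVP. The blind forecast of 13.0 kcal/mol for the barrier in electronic energy with zero-point energy above the separated molecules at ωB97M-V/def2-TZVP//B3LYP-D3(BJ)/def2-SVP in the gas phase proved 9.0 kcal/mol too high.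

Now look at what goes into that climb. Each partner pays a price to reach its shape at the saddle point. The electronic distortion energy of partner A at B3LYP-D3(BJ)/def2-SVP in the gas phase, 7.8 kcal/mol, and that of partner B, 8.3 kcal/mol, are about the same. Against those costs stands an electronic interaction energy of -15.8 kcal/mol between the two distorted partners at the transition state at B3LYP-D3(BJ)/def2-SVP in the gas phase. How do the frontier orbitals of the two partners line up? The gap from the HOMO of partner A to the LUMO of partner B at B3LYP-D3(BJ)/def2-SVP, 3.6 eV, is smaller than the gap from the HOMO of partner B to the LUMO of partner A at B3LYP-D3(BJ)/def2-SVP, 5.7 eV.

The forming bonds come next, one at a time. Take C2-C5. The saddle point has C2-C5 measuring 2.42 Å at the transition state. The forecast of 2.30 Å for C2-C5 proved 0.12 Å too short, which counts as a hit.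

Then comes the forming bond at the other end of partner A. There the optimised structure has C6-C7 measuring 2.30 Å. The forecast of 2.42 Å for C6-C7 proved 0.12 Å too long, which counts as a hit.

Placed side by side, C6-C7 at the transition state, 2.30 Å, is shorter than C2-C5, 2.42 Å. The forecast that C2-C5 would be the shorter of the two did not hold. For scale, the product carries C6-C7 measuring 1.51 Å at the product end of the path and C2-C5 measuring 1.51 Å.

One question remains: how far have the bonds come at the saddle point? The bond orders are of Wiberg's kind, in the IAO basis and the charges are IAO charges, at B3LYP-D3(BJ)/def2-SVP. They give a second way of looking at each bond. For the bonds that form, the saddle point has C6-C7 with a bond order of 0.29 at the transition state and C2-C5 with a bond order of 0.22. For bonds present from the start, the same structure has C7-C5 with a bond order of 2.51, C6-C1 with a bond order of 1.13 and C2-N8 with a bond order of 1.43.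

Progress can also be put as a share of the whole change from start to end. Here C6-C7 has made 28% of its change in bond order, and C2-C5 has made 21% of its change in bond order. On average the two forming bonds stand at 24% of their change in bond order, and the calculation adds a synchronicity of 0.86 at the transition state.

The blind forecast that the transition state would be early holds: the saddle point is early.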